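`[CH2:7]=[N+:5]=[N-:2].C[C:6]#[C:9]C(F)F`

What does putting an acetyl group in place of a hydrogen on C7 do to the barrier of this cycloaddition, and what does it do to the transition state?

Both members share the alkyne `C[C:6]#[C:9]C(F)F`, in which C6 bears the methyl group and C9 bears the difluoromethyl group. In the hydrogen member, drawn as `[CH2:7]=[N+:5]=[N-:2].C[C:6]#[C:9]C(F)F>>C[C:6]1=[C:9](C(F)F)[N:2]=[N:5][CH2:7]1`, the diazo carbon C7 carries two hydrogens and is joined to N5, and N2 is the terminal nitrogen. In the acetyl member the partner is `CC(=O)[CH:7]=[N+:5]=[N-:2]`, where C7 carries one hydrogen and the acetyl group. The change sits directly on an atom that gains a bond. Two bonds form, C7-C6 and N2-C9, and the product `CC1=C(C(F)F)N=NC1` has a five-membered ring.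

The forecaster reasoned that the carbonyl group would drain electron density from C7 by conjugation. It expected this drain to weaken the orbital interaction that drives bond formation to the alkyne. The acetyl member should also give up part of that conjugation on the way to a tetrahedral C7. The acetyl group and the methyl group on C6 should have to lean apart at the forming bond. The forecaster concluded that the hydrogen member would have the lower barrier. It guessed the size of the gap as well, with the electronic drain as the main term.

The setting, unless another is named: electronic energy, ωB97M-V/def2-TZVP//B3LYP-D3(BJ)/def2-SVP, the gas phase, with a barrier measured from the complex of the two partners. The blind forecast that the hydrogen member would have the lower barrier holds: the barrier in electronic energy above the complex of the two partners at ωB97M-V/def2-TZVP//B3LYP-D3(BJ)/def2-SVP in the gas phase for the acetyl member, 23.5 kcal/mol, is higher than that for the hydrogen member, 19.0 kcal/mol. On the size of the gap, the blind forecast of 3.5 kcal/mol for the gap by which the hydrogen member would lie below the other, both barriers taken in electronic energy above the complex of the two partners at ωB97M-V/def2-TZVP//B3LYP-D3(BJ)/def2-SVP in the gas phase, came out 1.0 kcal/mol too small, which counts as a hit. Stated as a difference, the barrier in electronic energy above the complex of the two partners at ωB97M-V/def2-TZVP//B3LYP-D3(BJ)/def2-SVP in the gas phase of the acetyl member lies 4.5 kcal/mol above that of the hydrogen member.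

Now the two transition states, one bond at a time. By bond order is meant the Wiberg bond order in the IAO basis, by charge the IAO charge, at B3LYP-D3(BJ)/def2-SVP. Along the path, the transition state is early in both members. The acetyl group stands on C7. The next bond to ask about is C7-C6, and with it the charges on the other reacting atoms. The two members are about the same in the share of its change in bond order that C7-C6 has made, the charge on N2, the charge on C6 and the charge on C9, all at the transition state. At the other new bond, the share of its change in bond order that N2-C9 has made at the transition state of the acetyl member, 27%, is larger than that at the transition state of the hydrogen member, 21%. On C7 itself, the charge on C7 at the transition state of the hydrogen member, -0.30 e, is more negative than that at the transition state of the acetyl member, -0.17 e.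

As for the products, the reaction energy in electronic energy between the minima at the two ends of the path at ωB97M-V/def2-TZVP//B3LYP-D3(BJ)/def2-SVP in the gas phase for the hydrogen member, -54.7 kcal/mol, is lower than that for the acetyl member, -44.3 kcal/mol. One last pair of barriers opens with a 17.8 kcal/mol barrier in electronic energy above the complex of the two partners at B3LYP-D3(BJ)/def2-SVP in the gas phase for the hydrogen member. Beside it stands a 22.6 kcal/mol barrier in electronic energy above the complex of the two partners at B3LYP-D3(BJ)/def2-SVP in the gas phase for the acetyl member.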